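Looking at `C[N-:3][N+:4]#[C:1]c1cc(F)cc(F)c1.FC(F)(F)[N:7]=[CH2:8]>>C[N:3]1[N:4]=[C:1](c2cc(F)cc(F)c2)[N:7](C(F)(F)F)[CH2:8]1`, I have to make C1-N7 and N3-C8. No bond is drawn as broken. N7-C8 drops to a single bond. C1-N4 is drawn triple on the left and double on the right. The product ring contains N3, N4, C1, N7 and C8. I settle that and move on.

Now the one change. `C[N-:3][N+:4]#[C:1]c1cc(F)cc(F)c1` is common to both reactions. Its N3 carries a methyl group and the formal negative charge, N4 carries the formal positive charge, and C1 carries an aryl ring with two fluorines. The partner is `[CH2:8]=[N:7]C(F)(F)F` in one reaction and `[CH2:8]=[N:7]CC#N` in the other. In the trifluoromethyl member, a carbon with three fluorines stands on N7. In the cyanomethyl member, a methylene stands between N7 and the cyano group. So the swapped group sits directly on an atom that gains a bond.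

That leaves me with questions. How high is the barrier in each member? Does the swap on N7 reach C1 and C8 at the transition state?

I fix my terms for energies: the setting, unless another is named: electronic energy, ωB97M-V/def2-TZVP//B3LYP-D3(BJ)/def2-SVP, the gas phase, with a barrier measured from the separated molecules. In the calculation, going from the trifluoromethyl member to the cyanomethyl member raises the barrier in electronic energy above the separated molecules at ωB97M-V/def2-TZVP//B3LYP-D3(BJ)/def2-SVP in the gas phase by 3.6 kcal/mol, from -3.1 kcal/mol to 0.5 kcal/mol.

Now I look at each transition state. I fix my terms for bonds and charges too: by bond order is meant the Wiberg bond order in the IAO basis, by charge the IAO charge, at B3LYP-D3(BJ)/def2-SVP. Where do the saddle points sit on the path? The transition state is early in both members.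

The swapped group stands on N7. The bond to ask about is C1-N7, then N3-C8. How far has each come? At the transition state of the cyanomethyl member, C1-N7 and N3-C8 are about equally far along. How evenly do the bonds change in the two members? Across the pair, the synchronicity at the transition state of the cyanomethyl member, 0.99, is larger than that at the transition state of the trifluoromethyl member, 0.73. For overall progress, the two members are about the same in the mean share of their change in bond order that the two forming bonds have made and the charge on N3, all at the transition state.

I take the charges atom by atom, starting on N7, the atom that bears the group. The charge on N7 at the transition state of the cyanomethyl member, -0.29 e, is more positive than that at the transition state of the trifluoromethyl member, -0.38 e. Next I turn to C8: the charge on C8 at the transition state of the cyanomethyl member, -0.11 e, is more negative than that at the transition state of the trifluoromethyl member, -0.08 e. Then I turn to C1: the charge on C1 at the transition state of the cyanomethyl member, 0.07 e, is more negative than that at the transition state of the trifluoromethyl member, 0.11 e.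

Where does the step end? It ends in `CN1CN(C(F)(F)F)C(c2cc(F)cc(F)c2)=N1` and in `CN1CN(CC#N)C(c2cc(F)cc(F)c2)=N1`. For these two ends, the reaction energy in electronic energy between the separate, relaxed molecules of the two sides at ωB97M-V/def2-TZVP//B3LYP-D3(BJ)/def2-SVP in the gas phase for the trifluoromethyl member, -65.4 kcal/mol, and that for the cyanomethyl member, -66.2 kcal/mol, are about the same.

I take one more look at the barriers. The barrier in electronic energy above the separated molecules at B3LYP-D3(BJ)/def2-SVP in the gas phase for the cyanomethyl member, -4.9 kcal/mol, is higher than that for the trifluoromethyl member, -6.9 kcal/mol.

Does the charge on C1 go along with the barrier in this pair?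

In this pair the lower barrier in electronic energy above the separated molecules at ωB97M-V/def2-TZVP//B3LYP-D3(BJ)/def2-SVP in the gas phase goes with the more positive charge on C1 at the transition state.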